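Bonds to make and break, that is where I begin: `COC(OC)[C@@:5]1(F)[CH:4]=[CH:9][C:8]1=O>>COC(OC)/[C:5](F)=[CH:4]/[CH:9]=[C:8]=O`. C8-C5 breaks. C8-C9 rises to a double bond. C4-C5 rises to a double bond. C9-C4 drops to a single bond. Nothing forms between atoms that were apart. The reactant holds a four-membered ring, and the product holds no ring at all. C5 carries the fluorine and the carbon with the two methoxy groups. C8 keeps its oxygen and ends as the central carbon of the ketene.

The step drawn here, read from left to right, is an electrocyclic ring opening of a cyclobutenone to a vinylketene.

Now the question I have to pin down. How high is the barrier of this saddle point? And what do I mean by "the barrier": which kind of energy, and which level? I fix a convention before I quote anything. Barriers are counted from the reactant at its lowest located minimum; unless something else is named they are given in electronic energy, in the gas phase, at ωB97M-V/def2-TZVP//B3LYP-D3(BJ)/def2-SVP. On that footing the calculation has a barrier in electronic energy above the reactant at its lowest located minimum at ωB97M-V/def2-TZVP//B3LYP-D3(BJ)/def2-SVP in the gas phase that comes to 36.6 kcal/mol.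

I walk through the kinds of energy, one at a time. With the zero-point term in place, I write down a barrier in electronic energy with zero-point energy above the reactant at its lowest located minimum at ωB97M-V/def2-TZVP//B3LYP-D3(BJ)/def2-SVP in the gas phase that comes to 35.0 kcal/mol. Next I note a barrier in enthalpy above the reactant at its lowest located minimum at ωB97M-V/def2-TZVP//B3LYP-D3(BJ)/def2-SVP in the gas phase that comes to 35.0 kcal/mol. The free energy of activation is the free energy of the saddle point minus the free energy of the reactant, the quantity that enters a rate. Here I have a barrier in free energy (harmonic, 1 atm) above the reactant at its lowest located minimum at ωB97M-V/def2-TZVP//B3LYP-D3(BJ)/def2-SVP in the gas phase that comes to 34.9 kcal/mol. The treatment of the low modes is the next thing to vary, and I note a barrier in free energy (low modes after Grimme, 1 atm) above the reactant at its lowest located minimum at ωB97M-V/def2-TZVP//B3LYP-D3(BJ)/def2-SVP in the gas phase that comes to 34.9 kcal/mol. Then comes the standard state, with a barrier in free energy (harmonic, 1 M) above the reactant at its lowest located minimum at ωB97M-V/def2-TZVP//B3LYP-D3(BJ)/def2-SVP in the gas phase that comes to 34.9 kcal/mol. With both varied, I note a barrier in free energy (low modes after Grimme, 1 M) above the reactant at its lowest located minimum at ωB97M-V/def2-TZVP//B3LYP-D3(BJ)/def2-SVP in the gas phase that comes to 34.9 kcal/mol.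

I walk the same path at the level of the geometries. For the zero-point step, going from electronic energy to electronic energy with zero-point energy at B3LYP-D3(BJ)/def2-SVP in the gas phase lowers the barrier, counted from the reactant at its lowest located minimum, by 1.6 kcal/mol. For the free-energy step, going from electronic energy to free energy (harmonic, 1 atm) at B3LYP-D3(BJ)/def2-SVP in the gas phase lowers the barrier, counted from the reactant at its lowest located minimum, by 1.7 kcal/mol.

Now I turn to the level of theory. Keeping the structures of the saddle point and of the minima on both sides as B3LYP-D3(BJ)/def2-SVP gave them, the barrier in electronic energy above the reactant at its lowest located minimum in the gas phase is 33.5 kcal/mol at B3LYP-D3(BJ)/def2-SVP, 36.0 kcal/mol at PBE0-D3(BJ)/def2-SVP, 34.7 kcal/mol at PBE0-D3(BJ)/def2-TZVP and 36.6 kcal/mol at ωB97M-V/def2-TZVP. For my opening comparison, in electronic energy in the gas phase, the change from B3LYP-D3(BJ)/def2-SVP to PBE0-D3(BJ)/def2-SVP//B3LYP-D3(BJ)/def2-SVP raises the barrier, counted from the reactant at its lowest located minimum, by 2.5 kcal/mol. For my second comparison, in electronic energy in the gas phase, the change from B3LYP-D3(BJ)/def2-SVP to PBE0-D3(BJ)/def2-TZVP//B3LYP-D3(BJ)/def2-SVP raises the barrier, counted from the reactant at its lowest located minimum, by 1.2 kcal/mol.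

Where does the step lead? The ring opening has a -9.0 kcal/mol reaction energy in electronic energy between the minima at the two ends of the path at B3LYP-D3(BJ)/def2-SVP in the gas phase. It also has a -5.1 kcal/mol reaction energy in electronic energy between the minima at the two ends of the path at ωB97M-V/def2-TZVP//B3LYP-D3(BJ)/def2-SVP in the gas phase.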